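In `[NH:2]=[CH2:5].CC(C)[CH:1]([NH2:9])[CH2:4]O>>O[CH2:4][CH2:5][NH2:2].[H]/[N:9]=[CH:1]/C(C)C` the carbon C1 of the amino alcohol valinol, `CC(C)[CH:1]([NH2:9])[CH2:4]O`, carries an isopropyl group, one hydrogen, the amino nitrogen N9 and the methylene carbon C4, and C4 bears a hydroxyl group. N9 bears two hydrogens, one of them H9. The partner is methanimine, `[CH2:5]=[NH:2]`: a methylene carbon C5 doubly bonded to N2, which bears one hydrogen, with no further substituent at either end. All the species as drawn are neutral.

The steps of its class are taken from two public data sets and computed anew: those in which the same pattern of bonds between the same elements forms, breaks and changes in order.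

Two bonds break and two form. C1-C4 breaks, and the hydroxymethyl group leaves C1. This group is taken up at the imine carbon, where C4-C5 forms. N9-H9 breaks and N2-H9 forms, which moves H9 from the nitrogen of the amino alcohol to the nitrogen of methanimine. Two further bonds change order: C1-N9 rises to a double bond and C5-N2 drops to a single bond. The isopropyl group stays on C1, and the hydroxyl group stays on C4. At the saddle point the reacting atoms C1, C4, C5, N2, H9 and N9 form a ring of six atoms. One product is ethanolamine, `[NH2:2][CH2:5][CH2:4]O`, whose new carbon-carbon bond joins C4 to C5; C5 now bears two hydrogens and the amino nitrogen N2, and N2 bears two hydrogens, one of them the former H9. The other product is `[H]/[N:9]=[CH:1]/C(C)C`, an imine in which C1 now bears only the isopropyl group and one hydrogen beside its double bond to N9, and N9 bears one hydrogen.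

Electronic energies in the gas phase, barriers from the separated molecules; both levels on geometries from B3LYP-D3(BJ)/def2-SVP. -6.5 kcal/mol: by so much this step's barrier moves from B3LYP/def2-SVP, 71.0 kcal/mol, to B3LYP-D3(BJ)/def2-SVP, 64.5 kcal/mol. Eight of ten of the 88 steps of its class computed alike show a move between -8.4 kcal/mol and -5.7 kcal/mol, with a median of -7.2 kcal/mol: this step lies inside that span. In eight of ten or more of these steps the class's median, added to the barrier at B3LYP/def2-SVP, gave the barrier at B3LYP-D3(BJ)/def2-SVP to within 1.5 kcal/mol: on a next step of the class computed alike allow for that much. On this step itself 71.0 kcal/mol with the median added gives 63.8 kcal/mol, 0.7 kcal/mol from the 64.5 kcal/mol at B3LYP-D3(BJ)/def2-SVP: within that allowance; taken as it is, the barrier at B3LYP/def2-SVP misses that at B3LYP-D3(BJ)/def2-SVP by 6.5 kcal/mol; this step is itself among the 88 steps counted.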